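The 3-furyl member is `CC(C)/[CH:5]=[S+:4]/[O-:8].c1cc([CH:1]=[CH2:9])co1>>CC(C)[C@H:5]1[S:4][O:8][CH2:9][C@@H:1]1c1ccoc1`, and the cyclopropyl member is `CC(C)/[CH:5]=[S+:4]/[O-:8].C1CC1[CH:1]=[CH2:9]>>CC(C)[C@@H:5]1[S:4][O:8][CH2:9][C@H:1]1C1CC1`.

Read from left to right, both reactions drawn here are of one class: each is a 1,3-dipolar cycloaddition of a sulfine (a thiocarbonyl oxide) to an alkene.

Both members start from one and the same sulfine, in which C5 carries an isopropyl group and one hydrogen and is doubly bonded to S4, and S4 bears O8; as drawn, S4 has a formal positive charge and O8 a formal negative one. In both, the partner is a monosubstituted alkene whose double bond joins C1 and C9, with C9 a methylene end. Two bonds form, in both members alike: C5-C1 joins the sulfine carbon to the substituted alkene carbon, and O8-C9 joins the sulfine oxygen to the methylene end. No bond breaks in the drawing. C5-S4 drops to a single bond and C1-C9 drops to a single bond, and the formal charges on S4 and O8 are gone from the product. The one group that is changed stands directly on C1, an atom that gains a bond: in the 3-furyl member it is a furan ring, five atoms with one oxygen, attached through the carbon at its three-position, and in the cyclopropyl member it is a ring of three carbons. Each product is a saturated five-membered ring, closed through C5, S4, O8, C9 and C1, with the isopropyl group on C5 and the changed group on C1.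

One set of geometries, from B3LYP-D3(BJ)/def2-SVP, serves both levels; either member's barrier starts from the separated molecules; the barriers are told in electronic energy, in the gas phase; two barriers that lie 1.0 kcal/mol or less apart count as too close to call. The members are compared by their exo transition states, and the endo ones are left out. At B3LYP-D3(BJ)/def2-SVP the calculation gives 9.3 kcal/mol for the 3-furyl member and 12.2 kcal/mol for the cyclopropyl member; the 3-furyl member's is the lower by 2.9 kcal/mol. The 3-furyl member comes to a barrier of 18.3 kcal/mol at B3LYP-D3(BJ)/def2-TZVP, the cyclopropyl member to one of 20.9 kcal/mol: the 3-furyl member has the lower one, by 2.6 kcal/mol. Set against B3LYP-D3(BJ)/def2-SVP, B3LYP-D3(BJ)/def2-TZVP moves the 3-furyl member's barrier by +9.0 kcal/mol and the cyclopropyl member's by +8.7 kcal/mol; the cyclopropyl member's barrier less the 3-furyl member's makes a gap of +2.9 kcal/mol before the change and of +2.6 kcal/mol after, a move of 0.3 kcal/mol. Over 436 counted pairs, made of 356 reactions of this class, a single barrier moves by a median of 9.1 kcal/mol, the gap of a pair by a median of 0.9 kcal/mol, signs left aside; eight of ten gaps keep within 1.5 kcal/mol; the order that is called at B3LYP-D3(BJ)/def2-SVP, in 297 pairs, stands at B3LYP-D3(BJ)/def2-TZVP in 243, is turned round in none and is too close to call in 54; this pair is one of those counted. When a further pair of the class is taken up, the estimate of the gap at B3LYP-D3(BJ)/def2-TZVP is the gap at B3LYP-D3(BJ)/def2-SVP, to within 1.5 kcal/mol in eight cases of ten; against a gap's 0.9 kcal/mol, a barrier's own median move is 9.1 kcal/mol: twice as much or more; how true either level is lies outside these numbers. Here the gap moves by 0.3 kcal/mol and so lies within the 1.5 kcal/mol that eight of ten keep; the order of the two holds, with the 3-furyl member the lower at B3LYP-D3(BJ)/def2-SVP as at B3LYP-D3(BJ)/def2-TZVP.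

How often such an estimate holds was counted on some computed cases of the class; for further cases it may hold less often.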